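Student: Looking only at the drawn structures, how close can one get to the barrier and the transition-state geometry of this ring closure, and what does the calculation give?

Tutor: Let me walk you through one attempt made before any number was available. The forecaster thought at once of a cycloaddition in which a linear dipole adds across a carbon-carbon double bond. It reasoned that no bond is broken outright, so the step should release a great deal of energy. A saddle point that comes soon on the path, with both new bonds still long, was therefore what the forecaster expected.

For the two distances the forecaster argued from the two ends of each molecule. The methylene carbon was thought to be the exposed end of the alkene, and the carbon end of the dipole was mistaken for the better nucleophile of its two termini, which in a nitrile oxide is the oxygen. The forecaster concluded that the carbon-carbon contact should be the tighter of the two. The oxygen, on the same mistaken premise, was the less reactive terminus, and it would have to reach a carbon that already carries an ethyl group and an ester group. The forecaster inferred that the carbon-oxygen distance should stay the longer one. For the barrier, the forecaster reasoned that the conjugated ester group would bring down the empty orbital of the alkene and so keep the climb small. It thought that building a fully substituted carbon would add some cost on top.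

Now let us read the structures themselves. The whole change is `[CH:8]#[N+:3][O-:2].CC[C:7](C(=O)OC)=[CH2:4]>>CC[C@:7]1(C(=O)OC)[O:2][N:3]=[CH:8][CH2:4]1`. To fix the names, partner A is `[CH:8]#[N+:3][O-:2]`, which bears O2, N3 and C8, and partner B is `[CH2:4]=[C:7](CC)C(=O)OC`, which bears C4 and C7. C8-C4 forms and O2-C7 forms, and the product `CC[C@@:7]1(C(=O)OC)[CH2:4][CH:8]=[N:3][O:2]1` is a five-membered ring in which C7 bears the ethyl group, the ester group, the ring oxygen and the ring methylene. The reacting atoms form a ring of five atoms at the saddle point, with the ester carbonyl group s-cis to the reacting C4-C7 double bond.

We begin with geometry, taking the carbon-carbon contact to start. The optimised saddle point has C8-C4 measuring 2.16 Å at the transition state. On this distance, the forecast of 2.18 Å for C8-C4 was 0.02 Å too long, which counts as a hit. For scale, the finished ring has C8-C4 measuring 1.50 Å at the product end of the path.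

Next comes the contact from oxygen to the substituted carbon. Here the calculation finds O2-C7 measuring 2.49 Å at the transition state. The forecast of 2.50 Å for O2-C7 was 0.01 Å too long, which counts as a hit. The same bond ends as O2-C7 measuring 1.47 Å at the product end of the path.

Lengths tell only part of how the bonding has changed, and for the rest we need a convention: the charges are IAO charges and the bond orders are of Wiberg's kind, in the IAO basis, at B3LYP-D3(BJ)/def2-SVP. With that fixed, C8-C4 stands at 31% of its change in bond order at the transition state, and O2-C7 stands at 17% of its change in bond order. In the computed structure on average the two forming bonds stand at 24% of their change in bond order. As to where on the path the saddle point lies, the blind forecast that the transition state would be early holds: this is an early transition state.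

You may also ask how the two bonds behave over the whole path. Along the path the bonds change in one stage, and along the path O2-C7 lags behind C8-C4. The motion across the saddle point carries a single imaginary frequency of 409i cm-1.

That leaves the energies, and again a convention comes before them: barriers are counted from the separated molecules; unless something else is named they are given in enthalpy, in the gas phase, at ωB97M-V/def2-TZVP//B3LYP-D3(BJ)/def2-SVP. The ring closure has a reaction energy in enthalpy between the separate, relaxed molecules of the two sides at ωB97M-V/def2-TZVP//B3LYP-D3(BJ)/def2-SVP in the gas phase that comes to -45.5 kcal/mol. The climb to the saddle point comes out as an 11.8 kcal/mol barrier in enthalpy above the separated molecules at ωB97M-V/def2-TZVP//B3LYP-D3(BJ)/def2-SVP in the gas phase. Regarding that height, the blind forecast of 11.0 kcal/mol for the barrier in enthalpy above the separated molecules at ωB97M-V/def2-TZVP//B3LYP-D3(BJ)/def2-SVP in the gas phase was 0.8 kcal/mol too low, which counts as a hit.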